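What sits at the reacting atoms? In the step as drawn, `Fc1cccc([C:3]2=[CH:5][CH:9]=[CH:7][C@H:1]2[SiH3:4])c1>>Fc1cccc([C:3]2=[CH:1][C@H:7]([SiH3:4])[CH:9]=[CH:5]2)c1`, a silyl group stands on the ring carbon C1, and its neighbour C3 carries the fluorophenyl group. C7, the other ring neighbour of C1, bears hydrogen on the left; on the right it holds the silyl group, and C1 bears hydrogen. The fluorine stands on the phenyl ring, outside the five-membered carbon ring. From the drawings, Si4-C1 breaks and Si4-C7 forms; C1-C3 and C9-C5 rise to double bonds, and C7-C9 and C5-C3 drop to single bonds.

The step drawn here, read from left to right, is a [1,5]-sigmatropic shift of a silyl group around a cyclopentadiene ring.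

What could be said of the energies from these structures? The forecaster reasoned that a large, polarizable silicon should migrate readily around the ring. The forecaster argued that the aryl group beside silicon should push on the migrating atom and put the barrier somewhat up. For the two ends of the step, the forecaster thought that the aryl-bearing carbon would lose some conjugation with the aryl ring. Moving silicon away from the aryl ring should relieve their contact, and that gain was expected to cancel the loss and leave the product very slightly below the reactant.

So how high is the saddle point, and counted from where? What follows is electronic energy at ωB97M-V/def2-TZVP on geometries from B3LYP-D3(BJ)/def2-SVP in the gas phase wherever nothing else is named, with each barrier counted from the reactant at its lowest located minimum. The calculation finds a barrier in electronic energy above the reactant at its lowest located minimum at ωB97M-V/def2-TZVP//B3LYP-D3(BJ)/def2-SVP in the gas phase that comes to 12.5 kcal/mol. The blind forecast of 14.0 kcal/mol for the barrier in electronic energy above the reactant at its lowest located minimum at ωB97M-V/def2-TZVP//B3LYP-D3(BJ)/def2-SVP in the gas phase came out 1.5 kcal/mol too high, which counts as a hit.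

Each figure to come belongs to one and the same saddle point. What does the zero-point term do to the height? Next comes a barrier in electronic energy with zero-point energy above the reactant at its lowest located minimum at ωB97M-V/def2-TZVP//B3LYP-D3(BJ)/def2-SVP in the gas phase that comes to 12.2 kcal/mol. And what do the thermal terms of enthalpy add? The step shows a barrier in enthalpy above the reactant at its lowest located minimum at ωB97M-V/def2-TZVP//B3LYP-D3(BJ)/def2-SVP in the gas phase that comes to 11.8 kcal/mol. What of free energy, and does the treatment of its low modes matter? The harmonic treatment yields a barrier in free energy (harmonic, 1 atm) above the reactant at its lowest located minimum at ωB97M-V/def2-TZVP//B3LYP-D3(BJ)/def2-SVP in the gas phase that comes to 12.7 kcal/mol. The treatment after Grimme brings a barrier in free energy (low modes after Grimme, 1 atm) above the reactant at its lowest located minimum at ωB97M-V/def2-TZVP//B3LYP-D3(BJ)/def2-SVP in the gas phase that comes to 12.6 kcal/mol.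

One choice remains open. The standard state of a free energy for a dissolved species is the reference concentration at which that species is taken to be present. Does that choice move anything here? The harmonic count stands at a barrier in free energy (harmonic, 1 M) above the reactant at its lowest located minimum at ωB97M-V/def2-TZVP//B3LYP-D3(BJ)/def2-SVP in the gas phase that comes to 12.7 kcal/mol. The count after Grimme stands at a barrier in free energy (low modes after Grimme, 1 M) above the reactant at its lowest located minimum at ωB97M-V/def2-TZVP//B3LYP-D3(BJ)/def2-SVP in the gas phase that comes to 12.6 kcal/mol.

Where does the step lead once it is over the top? The step closes on a reaction energy of 0.7 kcal/mol in electronic energy between the minima at the two ends of the path at ωB97M-V/def2-TZVP//B3LYP-D3(BJ)/def2-SVP in the gas phase. The path also carries a reaction energy of 1.7 kcal/mol in electronic energy between the minima at the two ends of the path at B3LYP-D3(BJ)/def2-SVP in the gas phase. The calculation adds a reaction energy of 0.7 kcal/mol in electronic energy between the separate, relaxed molecules of the two sides at ωB97M-V/def2-TZVP//B3LYP-D3(BJ)/def2-SVP in the gas phase. On the balance of the two sides, the blind forecast of -1.0 kcal/mol for the reaction energy in electronic energy between the separate, relaxed molecules of the two sides at ωB97M-V/def2-TZVP//B3LYP-D3(BJ)/def2-SVP in the gas phase came out 1.7 kcal/mol too low, which counts as a hit.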